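Let us put both partners on the board and read what sits where. The azide is `N#Cc1ccc([N:5]=[N+:3]=[N-:7])cc1`: N5 bears the aryl ring, which has a cyano group in the para position, N3 is the middle nitrogen with the formal positive charge, and N7 is the terminal nitrogen with the formal negative charge. The other partner is `C[C:4]1=[CH:9]C1`, a three-membered ring with one double bond, C4-C9. C4 bears the methyl group and C9 bears a hydrogen. Both carbons are also tied to the ring methylene.

Now the fork. The azide can lie across the double bond in two orientations. On the path we call methyl-bearing carbon at terminal nitrogen, N7-C4 forms and N5-C9 forms, which leads to `C[C@@:4]12C[C@@H:9]1[N:5](c1ccc(C#N)cc1)[N:3]=[N:7]2`. On the path we call methyl-bearing carbon at substituted nitrogen, N5-C4 forms and N7-C9 forms, which leads to `C[C@:4]12C[C@H:9]1[N:7]=[N:3][N:5]2c1ccc(C#N)cc1`. On either path C4-C9 and N5-N3 each drop to a single bond, and the reacting atoms form a ring of five atoms at the transition state. The three-membered ring stays in both products, fused to the new five-membered one.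

What would one say from the structures alone? The forecaster reasoned that the filled orbital of the alkene and the empty orbital of the azide would carry the main interaction. It reasoned that the empty azide orbital would have its big lobe on N7. The filled alkene orbital was thought to have its big lobe on C9, because the forecaster pictured the methyl group pushing the pi electrons away from C4. Pairing big lobe with big lobe should then join N7 to C9 and leave N5 for C4. The forecaster thought that the aryl ring next to the methyl-bearing carbon would do little against this. The forecaster expected that the methyl-bearing carbon at substituted nitrogen path would have the lower barrier.

Before any energy goes on the board we fix our convention: the level is ωB97M-V/def2-TZVP//B3LYP-D3(BJ)/def2-SVP in the gas phase and the energies are given in electronic energy, unless something else is named; a barrier is counted from the separated molecules. On the question of the two barriers, the blind forecast that the methyl-bearing carbon at substituted nitrogen path would have the lower barrier does not hold: the barrier in electronic energy above the separated molecules at ωB97M-V/def2-TZVP//B3LYP-D3(BJ)/def2-SVP in the gas phase on the methyl-bearing carbon at substituted nitrogen path, 14.7 kcal/mol, and that on the methyl-bearing carbon at terminal nitrogen path, 15.1 kcal/mol, are about the same. Written as a gap, the barrier in electronic energy above the separated molecules at ωB97M-V/def2-TZVP//B3LYP-D3(BJ)/def2-SVP in the gas phase of the methyl-bearing carbon at terminal nitrogen path and that of the methyl-bearing carbon at substituted nitrogen path lie 0.4 kcal/mol apart, which counts as about the same. We write under it that the methyl-bearing carbon at substituted nitrogen path and the methyl-bearing carbon at terminal nitrogen path lie too close to name a winner.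

Next we look at the two saddle points themselves, and for that we need one more convention: the charges are IAO charges and the bond orders are of Wiberg's kind, in the IAO basis, at B3LYP-D3(BJ)/def2-SVP. Where do they lie along the way? In the calculation the transition state is early in both paths. For the new bonds we take one path at a time. With the methyl-bearing carbon at terminal nitrogen, N5-C9 has made 23% of its change in bond order at the transition state of the methyl-bearing carbon at terminal nitrogen path, and N7-C4 has made 26% of its change in bond order. With the methyl-bearing carbon at substituted nitrogen, N5-C4 has made 21% of its change in bond order at the transition state of the methyl-bearing carbon at substituted nitrogen path, and N7-C9 has made 28% of its change in bond order.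

Then the terminal nitrogen, which meets a different carbon on each path: the charge on N7 at the transition state of the methyl-bearing carbon at substituted nitrogen path, -0.12 e, and that at the transition state of the methyl-bearing carbon at terminal nitrogen path, -0.13 e, are about the same.

What does each orientation end at? For the products the computed answer is that the reaction energy in electronic energy between the separate, relaxed molecules of the two sides at ωB97M-V/def2-TZVP//B3LYP-D3(BJ)/def2-SVP in the gas phase on the methyl-bearing carbon at terminal nitrogen path, -56.6 kcal/mol, is lower than that on the methyl-bearing carbon at substituted nitrogen path, -54.9 kcal/mol.

One last look, at the level of the geometries themselves: the barrier in electronic energy above the separated molecules at B3LYP-D3(BJ)/def2-SVP in the gas phase on the methyl-bearing carbon at substituted nitrogen path, 8.7 kcal/mol, and that on the methyl-bearing carbon at terminal nitrogen path, 9.4 kcal/mol, are about the same.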